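Let us take this slowly at the board. We begin with what sits on the reacting atoms in `C[C:2](=[O:3])/[CH:9]=[CH:8]/C(F)(F)F.CN(C)[CH:1]=[CH2:5]>>CN(C)[C@H:1]1[O:3][C:2](C)=[CH:9][C@@H:8](C(F)(F)F)[CH2:5]1`. In the left-hand molecule, C8 carries the trifluoromethyl group and is double-bonded to C9. Next to C9 stands the carbonyl carbon C2, which holds a methyl group and the oxygen O3. In the right-hand molecule, C1 carries the dimethylamino group and is double-bonded to the methylene end C5. Two bonds form, C8-C5 and O3-C1. C2-O3, C8-C9 and C5-C1 each drop to a single bond, and C9-C2 rises to a double bond. The product as drawn holds a six-membered ring.

As drawn, from left to right, this step is a hetero-Diels-Alder reaction of a heterodiene with an alkene.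

From the structures one would expect the dimethylamino group to push electron density onto C5. The forecaster reasoned that the trifluoromethyl group and the carbonyl would pull density away from C8. The forecaster pictured a nitrogen-stabilised carbon at C1 and an enolate-like oxygen at O3 after the first electron shift. The forecaster concluded that C8-C5 would run far ahead of O3-C1 at the transition state. The forecaster argued that such a good polarity match and a fairly stable ring should give a low barrier. The forecaster judged that the transition state would be early, with C8-C5 well formed and O3-C1 still long. The forecaster assumed that no intermediate would intervene; the nascent charges should collapse by direct ring closure, and the path should run as a single stage.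

We turn to the calculation. The setting, unless another is named: electronic energy, B3LYP-D3(BJ)/def2-SVP, the gas phase, with a barrier measured from the complex of the two partners. The bond orders are of Wiberg's kind, in the IAO basis.

In the calculation, with our eyes on C8-C5 and O3-C1, 1% into the stretch of the path in which the bonds change, the electronic energy at B3LYP-D3(BJ)/def2-SVP in the gas phase stands at 3.9 kcal/mol above the complex of the two partners; C8-C5 is 2.58 Å long (bond order 0.12), O3-C1 is 2.89 Å long (0.02).

Where does the transition state lie? The transition state lies at 29% of the stretch of the path in which the bonds change. The blind forecast that the transition state would be early holds: early or late is judged here by the bond orders: on average the two forming bonds have come 30% of their way at the transition state (early under 40%, late over 60%), which makes it early; the place on the way, in per cent of the stretch, is a second measure.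

How high is the transition state? The calculation finds a 13.5 kcal/mol barrier above the complex of the two partners, in electronic energy at ωB97M-V/def2-TZVP//B3LYP-D3(BJ)/def2-SVP in the gas phase. The path itself carries a 10.6 kcal/mol barrier above the complex of the two partners, in electronic energy at B3LYP-D3(BJ)/def2-SVP in the gas phase. The blind forecast of 9.0 kcal/mol for the barrier in electronic energy above the complex of the two partners at B3LYP-D3(BJ)/def2-SVP in the gas phase lies 1.6 kcal/mol under the calculated value and counts as a hit.

Do C8-C5 and O3-C1 change together, or one after the other? The blind forecast that C8-C5 would change before O3-C1 along the path holds: along the path C8-C5 changes before O3-C1. C8-C5 has made half of its change by 28% of the stretch of the path in which the bonds change, and O3-C1 has made half of its change by 78% of that stretch.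

How many stages does the path have? The blind forecast that the path would run in one stage holds: the path has a single stage.

We read C8-C5 and O3-C1 once more, on the other side of the transition state: 98% into the stretch of the path in which the bonds change, the electronic energy at B3LYP-D3(BJ)/def2-SVP in the gas phase stands at 9.3 kcal/mol below the complex of the two partners; C8-C5 is 1.55 Å long (bond order 0.97), O3-C1 is 1.56 Å long (0.77). At 98% of that stretch the path is not yet at its end: the energy there lies 8.5 kcal/mol above the minimum at the product end of the path. The step comes out with a -17.8 kcal/mol reaction energy between the minima at the two ends of the path, in electronic energy at B3LYP-D3(BJ)/def2-SVP in the gas phase.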